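What exactly changes in this seven-membered ring when it gives up its sulfur dioxide?

Take it patiently, and start with the reactant, `C[C:10]1=[CH:5][CH:6]=[C:8](Br)[CH2:3][S:2](=O)(=O)[CH2:4]1`, and with what stands around the sulfur. S2 carries two oxygen atoms and is bonded to two methylene carbons, C3 and C4. C3 is bonded to C8, which bears the bromine, and C4 is bonded to C10, which bears the methyl group. C5 and C6, which link C10 to C8, carry one hydrogen each. On the other side of the arrow stand two molecules: `C[C:10](/[CH:5]=[CH:6]\[C:8](Br)=[CH2:3])=[CH2:4]`, an open chain of six carbons, and `O=[S:2]=O`, the sulfur dioxide itself.

The step drawn here, read from left to right, is a cheletropic loss of sulfur dioxide from a 2,7-dihydrothiepine 1,1-dioxide to a hexa-1,3,5-triene whose middle double bond is cis along the chain.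

Now read the bonds. C3-S2 and C4-S2 break, and S2 leaves with its two oxygen atoms. No new bond joins atoms that were apart in the ring: the six carbons of the chain, in the order C3, C8, C6, C5, C10, C4, were neighbours already. What changes among them is where the double bonds stand. C3-C8 rises to a double bond, and so do C10-C4 and C6-C5. C5-C10 drops to a single bond, and so does C8-C6. C3 and C4 end the chain as methylene termini, each double-bonded to the carbon that bears a substituent.

Each reaction energy is taken between the separate, relaxed molecules of the two sides; the comparison is of electronic energies in the gas phase; both levels are run on one set of geometries, from B3LYP-D3(BJ)/def2-SVP. At B3LYP/def2-SVP this step's reaction energy is 9.3 kcal/mol; at B3LYP-D3(BJ)/def2-SVP it is 18.2 kcal/mol: a shift of +8.9 kcal/mol. Among the 137 steps counted for this class, the same change of level shifts the reaction energy by +8.9 kcal/mol in the median, by +8.4 kcal/mol to +9.9 kcal/mol in eight of ten; this step, one of those counted, lies inside that span. For a further step of this class, the estimate of the reaction energy at B3LYP-D3(BJ)/def2-SVP is the value at B3LYP/def2-SVP plus 8.9 kcal/mol, with a margin of 1.0 kcal/mol (how far the span above reaches from its median); the margin tells how well the one level can stand in for the other in this class, not how accurate either is. On this step 9.3 kcal/mol plus 8.9 kcal/mol gives 18.2 kcal/mol, which is the value computed at B3LYP-D3(BJ)/def2-SVP to the tenth.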